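Which bonds have to be made and broken in `F[C:9]1=[CH:6][C:2](=[O:10])[C:5](=[O:3])[O:1]1>>F[C:9]([CH:6]=[C:2]=[O:10])=[O:1].[C-:5]#[O+:3]`?

As drawn, from left to right, this step is a loss of carbon monoxide from a furan-2,3-dione to an alpha-oxoketene.

Two bonds break and none forms: O1-C5 and C5-C2, the two ring bonds of C5. The reactant is a five-membered ring of O1, C5, C2, C6 and C9. C5 carries the exocyclic oxygen O3, C2 carries the exocyclic oxygen O10, C6 carries one hydrogen and C9 carries fluorine. With its two ring bonds gone, C5 has O3 as its one partner, and C5-O3 becomes the triple bond of carbon monoxide. At C9, O1-C9 rises to a double bond and C6-C9 drops to a single bond, which makes C9 the carbon of an acyl fluoride. C2-C6 rises to a double bond, which makes C2 the central carbon of the ketene.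

Barriers are told in electronic energy, at B3LYP-D3(BJ)/def2-SVP; the zero of every barrier is the reactant at its lowest located minimum; the structures are the gas-phase ones throughout, and a solvent model is laid on them in single-point calculations. This step has a barrier of 14.6 kcal/mol in the gas phase and one of 15.6 kcal/mol in a conductor-like polarizable continuum model of toluene, and the shift is +1.0 kcal/mol. Across the 368 steps counted in this class, a median shift of +1.7 kcal/mol is found, and a span of +0.9 kcal/mol to +2.0 kcal/mol for eight of ten; this step, itself counted, lies within that span. When a further step of the class is taken up, add 1.7 kcal/mol to its barrier in the gas phase to estimate the one in the conductor-like model of toluene; that estimate has a margin of 0.8 kcal/mol (so far does the span reach from its median); the margin tells how well the one medium's barrier can stand in for the other's, nothing on the continuum model's accuracy. Carried out on this step, the rule gives 14.6 kcal/mol plus 1.7 kcal/mol, that is 16.3 kcal/mol, beside 15.6 kcal/mol computed in the conductor-like model of toluene; the two lie 0.7 kcal/mol apart, inside the margin; with nothing added the gap would be 1.0 kcal/mol.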